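`C/[N:4]=[N+:5](\C)[N-:9]C(=O)C(F)(F)F.C[C:1](CC#N)=[CH2:8]`

Which bonds have to be made and broken among the labelled atoms N4, N5, N9, C1 and C8 in `C/[N:4]=[N+:5](\C)[N-:9]C(=O)C(F)(F)F.C[C:1](CC#N)=[CH2:8]>>C[N:4]1[N:5](C)[N:9](C(=O)C(F)(F)F)[CH2:8][C@@:1]1(C)CC#N`?

As drawn, from left to right, this step is a 1,3-dipolar cycloaddition of an azimine to an alkene.

Two bonds form: N4-C1 and N9-C8. The other two changes are losses of order. N4-N5 drops to a single bond, and C1-C8 drops to a single bond, so both pairs of atoms stay linked.

What does the nitrogen partner bring to these bonds? The molecule `C/[N:4]=[N+:5](\C)[N-:9]C(=O)C(F)(F)F` is a chain of three nitrogen atoms, N4, N5 and N9. N4 carries a methyl group and is doubly bonded to N5. N5, the middle atom of the chain, carries the second methyl group and a formal positive charge. N9 carries a formal negative charge and the trifluoroacetyl group, attached through its carbonyl carbon.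

What does the alkene bring? In `[CH2:8]=[C:1](C)CC#N` the double bond joins C1 to C8. C8 is a methylene end with two hydrogens. C1 carries a methyl group and a cyanomethyl group, and the cyano group stands outside the bonds that change.

Which end meets which? C1, the carbon with the two substituents, bonds to N4. C8, the methylene end, bonds to N9. The saddle point for this pairing has the endo shape.

What is new in the product `C[N:5]1[N:9](C(=O)C(F)(F)F)[CH2:8][C@@:1](C)(CC#N)[N:4]1C`? It holds a five-membered ring of three nitrogen atoms and two carbon atoms, and the formal charges are gone. C1 now bears N4, C8, the methyl group and the cyanomethyl group, and it is a stereocentre as drawn.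

Counted from the separated molecules: electronic energies, gas phase, geometries from B3LYP-D3(BJ)/def2-SVP throughout.

4.2 kcal/mol at B3LYP-D3(BJ)/def2-SVP, 13.4 kcal/mol at ωB97M-V/def2-TZVP: this step's barrier moves by +9.2 kcal/mol between the two.

The 154 steps of its class computed alike show +7.6 kcal/mol in the median for that change, eight of ten between +5.4 kcal/mol and +9.5 kcal/mol: this step lies inside that span.

Add the class's median to a barrier at B3LYP-D3(BJ)/def2-SVP: in eight of ten or more of these steps the sum lay within 2.2 kcal/mol of the barrier at ωB97M-V/def2-TZVP; on a next step of the class allow for as much.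

Held against this step: the sum, 11.8 kcal/mol, lies 1.6 kcal/mol from the barrier at ωB97M-V/def2-TZVP, 13.4 kcal/mol: inside the allowance.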